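`C/[CH:4]=[CH:1]/[CH:9]=[CH:2]/Cl.O=C[CH:5]=[CH2:8]`

Let us draw the ring in which everything happens: C4, C1, C9, C2, C8 and C5, six reacting atoms in a ring at the saddle point, in the endo arrangement, with the diene s-cis. The diene is `C/[CH:4]=[CH:1]/[CH:9]=[CH:2]/Cl`. It carries a methyl group on C4 and a chlorine on C2. The partner is `O=C[CH:5]=[CH2:8]`, with the aldehyde group on C5 and a plain methylene end at C8.

Reading the product `C[C@H:4]1[CH:1]=[CH:9][C@@H:2](Cl)[CH2:8][C@H:5]1C=O` against these, we see what must change. C4-C5 forms and C2-C8 forms. C1-C9 rises to a double bond. C4-C1 drops to a single bond, C9-C2 drops to a single bond, and C5-C8 drops to a single bond. Three stereocentres are set in the same step, at C4, C2 and C5.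

So much the drawing tells us. How high is the saddle point above the two molecules, and how far does that number depend on the level at which we ask? Before any energy goes on the board, the convention: the level is B3LYP-D3(BJ)/def2-SVP in the gas phase and the energies are given in electronic energy, unless something else is named; a barrier is counted from the separated molecules. The saddle point and the minima on both sides were optimised there, and every other level is a single point on those structures.

For the geometry's own level we write down a 10.0 kcal/mol barrier in electronic energy above the separated molecules at B3LYP-D3(BJ)/def2-SVP in the gas phase. The product side comes with a reaction energy of -41.3 kcal/mol in electronic energy between the separate, relaxed molecules of the two sides at B3LYP-D3(BJ)/def2-SVP in the gas phase.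

Now we go through the other levels by name. We begin with the one that shares its functional's name with the geometry's level, where the calculation gives a 21.1 kcal/mol barrier in electronic energy above the separated molecules at B3LYP/6-31G(d)//B3LYP-D3(BJ)/def2-SVP in the gas phase. As for the shift, going from B3LYP-D3(BJ)/def2-SVP to B3LYP/6-31G(d)//B3LYP-D3(BJ)/def2-SVP, in electronic energy in the gas phase, raises the barrier, counted from the separated molecules, by 11.0 kcal/mol. Its product side has a reaction energy of -31.8 kcal/mol in electronic energy between the separate, relaxed molecules of the two sides at B3LYP/6-31G(d)//B3LYP-D3(BJ)/def2-SVP in the gas phase.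

Next come two levels with one functional and two basis sets. With the one basis set we obtain a 13.9 kcal/mol barrier in electronic energy above the separated molecules at M06-2X/6-311+G(d,p)//B3LYP-D3(BJ)/def2-SVP in the gas phase, and going from B3LYP-D3(BJ)/def2-SVP to M06-2X/6-311+G(d,p)//B3LYP-D3(BJ)/def2-SVP, in electronic energy in the gas phase, raises the barrier, counted from the separated molecules, by 3.9 kcal/mol. With the other, the computed value is a 16.3 kcal/mol barrier in electronic energy above the separated molecules at M06-2X/def2-TZVP//B3LYP-D3(BJ)/def2-SVP in the gas phase, and going from B3LYP-D3(BJ)/def2-SVP to M06-2X/def2-TZVP//B3LYP-D3(BJ)/def2-SVP, in electronic energy in the gas phase, raises the barrier, counted from the separated molecules, by 6.3 kcal/mol.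

What does the remaining level say, which keeps that second basis set? We find an 18.4 kcal/mol barrier in electronic energy above the separated molecules at ωB97X-D/def2-TZVP//B3LYP-D3(BJ)/def2-SVP in the gas phase. Against our starting point, going from B3LYP-D3(BJ)/def2-SVP to ωB97X-D/def2-TZVP//B3LYP-D3(BJ)/def2-SVP, in electronic energy in the gas phase, raises the barrier, counted from the separated molecules, by 8.4 kcal/mol.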